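Question: which bonds change between the labelled atoms of this step, and what barrier does the step have? As drawn in `C/[CH:1]=[C:5](\N)[C:6](=O)[C:8](N)=O>>C[C@H:1]1[C:6](=O)[C@:5]1(N)[C:8](N)=O`, the reactant has a carbon-carbon double bond between C1 and C5; C1 bears a methyl group and one hydrogen, C5 bears an amino group and the ketone carbon C6, and C6 is bonded on its other side to C8, the carbon of a primary amide group. The bonds that change in this step: two carbon-carbon bonds form, a carbon-carbon bond breaks and a carbon-carbon double bond becomes a single bond; the members of its class, steps that start from one molecule, drawn from a public data set and recomputed here, share this pattern. The sorting looks at the changing bonds and at which of them share an atom, at nothing beyond in the molecule; the members hold up to 10 non-hydrogen atoms. In the reactant the two carbonyl carbons C6 and C8 are direct neighbours, each with its own doubly bonded oxygen, and neither molecule carries a formal charge. The amide carbon C8 changes partner: C6-C8 breaks and C8-C5 forms. The ketone carbon gains a new neighbour as C6-C1 forms, and C5-C1 drops to a single bond. At the saddle point C1, C5, C6 and C8 form a ring of four atoms. The product `C[C@H:1]1[C:6](=O)[C@:5]1(N)[C:8](N)=O` is an isomer of the reactant with a new three-membered ring of C1, C5 and C6, in which C6 is the ring ketone carbon and C5 bears both the amino group and the amide group. B3LYP-D3(BJ)/def2-SVP, gas phase, for energies, geometries and harmonic frequencies alike; in this class one molecule passes through the saddle point, and both barriers count from the minimum at the reactant end of the path. Vibrations keep half a quantum each even at absolute zero: the zero-point energy; its change on the way to the saddle point goes into the barrier. A correction of -1.7 kcal/mol leads from this step's barrier of 74.7 kcal/mol in electronic energy to 73.0 kcal/mol with zero-point energy. 257 of this class's steps give a median correction of -2.0 kcal/mol; their middle four fifths span -3.1 kcal/mol to -1.3 kcal/mol; the step told here lies inside that range. To estimate a further step of this class, take 2.0 kcal/mol off its electronic barrier and expect to be within 1.1 kcal/mol, as for at least four in five counted steps. What the median correction gives here, 72.7 kcal/mol, misses the computed 73.0 kcal/mol by 0.3 kcal/mol: inside the margin.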